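How close can a forecast made from the drawing alone come to this barrier and this transition state?

Let us begin with what the forecaster could see, and what not. It saw the two structures, the bonds that change, the level, the medium and the question put to it; it saw no number of the calculation. The reaction it saw is this one: `Clc1cccc([N:5]=[N+:7]=[N-:9])c1.C[C:8]#[C:6]c1ccoc1>>C[c:8]1[n:5](-c2cccc(Cl)c2)[n:7][n:9][c:6]1-c1ccoc1`. The step drawn here, read from left to right, is a 1,3-dipolar cycloaddition of an azide to an alkyne. Partner A is `[N-:9]=[N+:7]=[N:5]c1cccc(Cl)c1`, which bears N5, N7 and N9, and partner B is `C[C:8]#[C:6]c1ccoc1`, which bears C6 and C8.

Read the drawing slowly. On partner A, N5 carries the meta-chlorophenyl ring, N7 stands in the middle of the chain and N9 is the free end. On partner B, C8 carries the methyl group and C6 carries the furan ring. N5-C8 and N9-C6 are the new bonds, and a ring of five atoms closes from N5, N7, N9, C6 and C8.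

Now the reasoning, which started from the substituents. The forecaster reasoned that they would do little to lower the barrier. It thought that the methyl group and the furan ring would be mild donors, and it thought that neither would act as a strong activator. The forecaster expected the meta-chlorophenyl ring to make the azide somewhat poor in electrons, and it thought that this would improve the match with the alkyne only slightly. It reasoned that the frontier-orbital gap would stay wide. The forecaster expected a further penalty in free energy because two molecules would become one.

For the geometry, the forecaster expected two long forming bonds, similar but unequal. It mistook N9 for the more nucleophilic end of the azide, which is in fact the substituted nitrogen N5, and reasoned that N9 would attack C6. It thought, mistakenly, that C6 could accept electron density through the furan ring, which is a donor rather than an acceptor, and it concluded that N9-C6 should be the shorter bond. The forecaster expected N5-C8 to be the longer one, with N5 bearing the aryl ring and C8 having less electronic bias. Such distances should make the transition state central.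

Now to the calculation. From here on, the level is ωB97M-V/def2-TZVP//B3LYP-D3(BJ)/def2-SVP in the gas phase, the energies are given in free energy (low modes after Grimme, 1 atm) and a barrier is counted from the separated molecules, unless something else is named. Over the whole step the calculation gives a reaction energy of -50.1 kcal/mol between the separate, relaxed molecules of the two sides, in free energy (low modes after Grimme, 1 atm) at ωB97M-V/def2-TZVP//B3LYP-D3(BJ)/def2-SVP in the gas phase.

How high is the climb? Keeping the structures of the saddle point and of the minima on both sides as B3LYP-D3(BJ)/def2-SVP gave them, the barrier in free energy (low modes after Grimme, 1 atm) above the separated molecules in the gas phase is 30.6 kcal/mol at B3LYP-D3(BJ)/def2-SVP, 29.0 kcal/mol at B3LYP-D3(BJ)/6-31G(d), 36.6 kcal/mol at M06-2X/6-311+G(d,p), 38.8 kcal/mol at ωB97X-D/def2-TZVP and 36.4 kcal/mol at ωB97M-V/def2-TZVP. The blind forecast of 31.0 kcal/mol for the barrier in free energy (low modes after Grimme, 1 atm) above the separated molecules at ωB97M-V/def2-TZVP//B3LYP-D3(BJ)/def2-SVP in the gas phase came out 5.4 kcal/mol too low.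

Next, the geometry. In the finished ring the calculation has an N5-C8 distance of 1.37 Å at the product end of the path and an N9-C6 distance of 1.37 Å. The saddle point carries a single imaginary frequency of 367i cm-1. Within that mode, N5-C8 makes up 33% of the stretching of the two forming bonds in the imaginary mode, and N9-C6 makes up 67% of the stretching of the two forming bonds in the imaginary mode. The optimised structure has an N5-C8 distance of 2.28 Å at the transition state. The forecast of 2.28 Å for N5-C8 came out exactly right, which counts as a hit. At the free end of the azide chain the structure shows an N9-C6 distance of 2.13 Å. The forecast of 2.14 Å for N9-C6 came out 0.01 Å too long, which counts as a hit.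

What remains is the look of the transition state. Along the path the bonds change in one stage. For the bonds themselves, the charges are IAO charges and the bond orders are of Wiberg's kind, in the IAO basis, at B3LYP-D3(BJ)/def2-SVP. The azide chain shows N5-N7 with a bond order of 1.41 at the transition state and N7-N9 with a bond order of 2.12. The two alkyne carbons keep C8-C6 with a bond order of 2.39. The forming bonds stand at N5-C8 with a bond order of 0.24 and N9-C6 with a bond order of 0.31. N5-C8 stands at 19% of its change in bond order, and N9-C6 stands at 24% of its change in bond order. On average the two forming bonds stand at 22% of their change in bond order. The pair has a synchronicity of 0.89 at the transition state. N9-C6 and N5-C8 are about equally far along at the transition state. The blind forecast that the transition state would be central does not hold: this is an early transition state.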